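`c1coc([N+:9](=[CH2:5])[CH-:4][C:10]2=[C:1]([CH3:7])CCC2)c1>>c1coc([N:9]([CH3:5])/[CH:4]=[C:10]2/CCC[C:1]2=[CH2:7])c1`

`C1C[C:10]([CH-:4][N+:9](C2CC2)=[CH2:5])=[C:1]([CH3:7])C1>>C1C/[C:10](=[CH:4]/[N:9](C2CC2)[CH3:5])[C:1](=[CH2:7])C1`

Taken from left to right as drawn, each of the two reactions is a [1,6] shift of hydrogen from a methyl group, cis to the dipole on the far carbon of the vinyl group, to the methylene end of a vinyl azomethine ylide, giving an N-methyl-1-aminodiene.

The single change between the two structures is the group on N9: a five-membered aromatic-drawn ring with one oxygen, joined through the carbon next to that oxygen, in the 2-furyl member, and a three-membered carbon ring in the cyclopropyl member. The left-hand side of both reactions is an ylide. N9 carries a formal positive charge and a double bond to the methylene carbon C5, and C4, bonded to N9, carries a formal negative charge. C4 is attached to C10 of a five-membered carbon ring, C10 is double-bonded to C1, and C1 bears the methyl carbon C7, one of whose hydrogens is H7. The right-hand side is a diene with no formal charges, in which C5 is a methyl carbon on N9 and C7 a methylene end on C1. H7-C5 forms and H7-C7 breaks. C7-C1 rises to a double bond and C10-C4 rises to a double bond. C1-C10 drops to a single bond and N9-C5 drops to a single bond. On each side of both reactions the group stands on N9, itself an atom of the N9-C5 bond, next to C4 and C5; C10, C1 and C7 lie further off.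

The four reaction energies are computed at B3LYP-D3(BJ)/def2-SVP for the gas phase; reaction energies are ranked with their signs, the more negative being the lower, and not ranked at 1.0 kcal/mol or less apart; right-hand side less left-hand side, taken between the reactant and the product, each at its lowest located minimum: that is either member's reaction energy; the structures of reactants and products were optimised once, at B3LYP-D3(BJ)/def2-SVP, and their harmonic frequencies come from that level too; in the free energies the temperature is 298.15 K and each molecule is an ideal gas at 1 atm.

In electronic energy, -27.4 kcal/mol is computed as the reaction energy of the 2-furyl member, -21.6 kcal/mol as that of the cyclopropyl member; the two differ by 5.8 kcal/mol, with the 2-furyl member the lower.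

In free energy the 2-furyl member shows a reaction energy of -27.1 kcal/mol, the cyclopropyl member one of -20.6 kcal/mol: a difference of 6.5 kcal/mol, and the 2-furyl member lies lower.

The difference, the cyclopropyl member's reaction energy less the 2-furyl member's, is what a formal exchange would cost or give: the cyclopropyl member's reaction forwards together with the 2-furyl member's backwards.

As the kind of energy changes, the 2-furyl member's reaction energy shifts by +0.3 kcal/mol, the cyclopropyl member's by +1.0 kcal/mol; the difference between the two changes by 0.7 kcal/mol, from +5.8 kcal/mol to +6.5 kcal/mol.

The count for this class covers 58 pairs built from 63 reactions: one reaction energy shifts by 1.4 kcal/mol and a pair's difference by 0.4 kcal/mol (median sizes); in eight pairs out of ten the difference changes by 1.4 kcal/mol at most; ranking is possible in electronic energy for 51 pairs: in free energy the ranking comes out the same in 48, opposite in none, too close to call in 3; this pair is one of the pairs counted for the class.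

Given a further pair from this class, no correction is applied: the difference in electronic energy is taken over in free energy, and eight times out of ten that misses by 1.4 kcal/mol or less; the lower member stays the lower in 48 of 51 pairs that can be ranked; single reaction energies are shifted at least twice as much, 1.4 kcal/mol against 0.4 kcal/mol in the median; the accuracy of the harmonic treatment is not what these counts test.

In this pair the difference changes by 0.7 kcal/mol, within the rule's 1.4 kcal/mol; the 2-furyl member stays the lower member, in electronic energy and in free energy.

How often such an estimate holds was counted on some computed cases of the class; for further cases it may hold less often.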